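How does the ketene `O=[C:3]=[CH:7]Cl` add to the aldehyde `COC([CH:4]=[O:6])OC` to give the lactone `COC(OC)[C@@H]1OC(=O)[C@H]1Cl`, how high is the barrier, and where does the transition state lie?

Start with what is drawn. C3 is the central carbon of the ketene: it carries the ketene oxygen and is double-bonded to C7. C7 carries a chlorine and a hydrogen. C4 is the aldehyde carbon, double-bonded to O6, and it carries a hydrogen and the dimethoxymethyl group, whose two methoxy groups sit on the carbon next to C4. The product is drawn with a four-membered lactone ring. Its ring atoms are C3, C7, C4 and O6, linked so that C7-C4 and C3-O6 are the new bonds, C7-C3 drops to a single bond and C4-O6 drops to a single bond. The ketene oxygen stays on C3 as the lactone carbonyl, and the chlorine stays on C7.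

From the structures one would expect C3 to be the electrophilic site and O6 the best nucleophile present. The forecaster reasoned that O6 should therefore attack C3 and that C7 should bond to C4 only then, so that C3-O6 would lead and C7-C4 would lag. It expected negative charge to gather at C7 and positive charge at C4 along the way. The forecaster argued that the chlorine on C7 should help this opening stage and that the acetal oxygens could support the charge at C4 a little, though this second claim is probably mistaken, as those oxygens lie beyond a saturated carbon and withdraw electrons inductively; it judged that these two groups would fix the height of the barrier. The forecaster assumed that the transition state would be central. The forecaster concluded that the charge separation should give the descent a second phase in which the second bond closes, so it expected a path in two stages through a single transition state.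

Now the path itself. What follows is electronic energy at B3LYP-D3(BJ)/def2-SVP in the gas phase wherever nothing else is named, with each barrier counted from the complex of the two partners. The bond orders are of Wiberg's kind, in the IAO basis. The distances to watch are those of the two bonds that form. At 3% of the stretch of the path in which the bonds change the electronic energy at B3LYP-D3(BJ)/def2-SVP in the gas phase is 11.0 kcal/mol above the complex of the two partners, with C7-C4 at 2.58 Å (bond order 0.06), C3-O6 at 2.34 Å (0.06).

The next question is how high the climb goes. The calculation finds a barrier in electronic energy above the complex of the two partners at B3LYP-D3(BJ)/def2-SVP in the gas phase that comes to 19.4 kcal/mol. Beside it stands a barrier in electronic energy above the complex of the two partners at ωB97M-V/def2-TZVP//B3LYP-D3(BJ)/def2-SVP in the gas phase that comes to 20.4 kcal/mol. For the height of the climb, the blind forecast of 21.0 kcal/mol for the barrier in electronic energy above the complex of the two partners at B3LYP-D3(BJ)/def2-SVP in the gas phase came out 1.6 kcal/mol too high, which counts as a hit.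

Where does the transition state lie? The transition state lies at 31% of the stretch of the path in which the bonds change. The blind forecast that the transition state would be central does not hold: judged by how far the bond changes have come, the transition state is early.

Do the two forming bonds change as a pair or one after the other? C3-O6 and C7-C4 are about equally far along at the transition state. Each forming bond can also be followed on its own. C3-O6 is half changed at 39% of the stretch of the path in which the bonds change, and C7-C4 is half changed at 41% of that stretch. On the sequence of the two bonds, the blind forecast that C3-O6 would change before C7-C4 along the path stays open: the calculation does not settle it.

The last thing to look at is the ring as it closes. At 75% of the stretch of the path in which the bonds change the electronic energy at B3LYP-D3(BJ)/def2-SVP in the gas phase is 9.2 kcal/mol below the complex of the two partners, with C7-C4 at 1.67 Å (bond order 0.89), C3-O6 at 1.41 Å (0.93). As for the form of the path, the blind forecast that the path would run in two stages does not hold: the path runs in one stage.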